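A forecaster looking at this step had the structures, the bonds that change, the level and the medium in front of it, and it had no number from the calculation. The step as drawn is `c12c(cc(cc2)-c2noc(-c3cc(cc(c3)C(F)(F)F)C(F)(F)F)n2)CCN1C(C[CH:9][NH2:5])=O.C(#N)[CH:2]=[CH2:1]>>FC(F)(F)c1cc(-c2nc(-c3ccc4N(C(=O)C[C@H:9]([NH2:5])[CH2:1][CH:2]C#N)CCc4c3)no2)cc(c1)C(F)(F)F`. The drawing shows an addition of a carbon radical to an alkene that bears an acceptor group. C9 bears the amino nitrogen N5 and a chain that leads to the amide carbonyl. C1 is the terminal carbon of the alkene, and C2 bears the cyano group. C9-C1 forms, and C1-C2 falls to a single bond.

The forecaster reasoned that the lone pair on N5 would raise the energy of the half-filled orbital at C9. That donation should make the radical strongly nucleophilic. The amide chain should temper this slightly, and the distant aryl oxadiazole and trifluoromethyl groups should matter little. The forecaster argued that the cyano group would lower the acceptor orbital of the alkene, with its largest coefficient at C1. A polar match should then stabilise the transition state through partial charge transfer. The forecaster expected a strongly exothermic reaction, even with the amino stabilisation of the radical given up. It expected an early transition state with a long forming bond and slight pyramidalisation at C9 and C1. With the two partners far apart, the barrier should be very small. The forecaster reasoned that a large substrate with polar groups could hold the acrylonitrile in an attractive arrangement. Part of that attraction should be lost at the saddle point, and this loss should raise the apparent barrier.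

Energies and coordinates were taken from a neural network potential named OrbMol v2. Values are gas-phase electronic energy, measured from the complex of the two partners.

The alkene carbons stand at a C1-C2 distance of 1.33 Å in the path's first minimum, and the amino group sits on C9 with N5-C9 measuring 1.38 Å at the reactant end of the path. Those two bonds then come in at a C1-C2 distance of 1.36 Å in the transition state and an N5-C9 distance of 1.37 Å at the saddle, and the forming bond shows a C9-C1 separation of 2.33 Å at the saddle. The guess of 2.32 Å for C9-C1 ended up 0.01 Å too short. Next come a C9-C1 distance of 1.56 Å in the path's last minimum, a C1-C2 distance of 1.49 Å at the path's end and an N5-C9 distance of 1.45 Å at the path's end. For the energy of the whole step, the calculation finds a reaction energy of -18.9 kcal/mol, from start to end of the path. The addition itself has a 4.9 kcal/mol barrier. The blind guess of 6.0 kcal/mol for the barrier was 1.1 kcal/mol too high. The start is one located arrangement of the partners, in one conformer, which need not be the lowest. The potential aims to copy ωB97M-V in def2-TZVPD.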